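In `CC(=O)C[S:7]C.C1CC[CH:5]([Br:3])C1>>CC(=O)C[S@@+:7](C)[CH:5]1CCCC1.[Br-:3]`, S7-C5 forms and C5-Br3 breaks. The step drawn here, read from left to right, is a bimolecular alkylation of a sulfide by an alkyl halide to a sulfonium salt. Start with what is drawn. On the left, S7 carries a methyl group and a methylene joined to the carbon of a carbonyl group, and C5 carries Br3. The alkyl halide is a five-membered carbon ring. On the right, S7 has three carbon neighbours and a formal positive charge, and Br3 stands alone as bromide with a formal negative charge.

The structures stop there. A sceptic wants to know how high the saddle point between the two sides stands, and then what that height refers to. Which kind of energy is meant? Above which starting state? Does one figure serve, or several?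

The terms come ahead of any height: what follows is electronic energy at ωB97M-V/def2-TZVP on geometries from B3LYP-D3(BJ)/ma-def2-SVP (with p functions on hydrogen) in a conductor-like polarizable continuum model of acetonitrile wherever nothing else is named, with each barrier counted from the separated molecules; the geometries were optimised in that medium too. On those terms the calculation gives a barrier of 19.0 kcal/mol in electronic energy above the separated molecules at ωB97M-V/def2-TZVP//B3LYP-D3(BJ)/ma-def2-SVP (with p functions on hydrogen) in a conductor-like polarizable continuum model of acetonitrile.

Bare electronic energy contains no vibration. What does the zero-point term bring? The saddle point now carries a barrier of 18.5 kcal/mol in electronic energy with zero-point energy above the separated molecules at ωB97M-V/def2-TZVP//B3LYP-D3(BJ)/ma-def2-SVP (with p functions on hydrogen) in a conductor-like polarizable continuum model of acetonitrile. And the thermal terms? Enthalpy brings a barrier of 19.0 kcal/mol in enthalpy above the separated molecules at ωB97M-V/def2-TZVP//B3LYP-D3(BJ)/ma-def2-SVP (with p functions on hydrogen) in a conductor-like polarizable continuum model of acetonitrile.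

Next comes the quantity that enters a rate expression: the height of the saddle point over the starting state with the thermal population of all motions counted. Two choices stay open inside it: the handling of low modes and the standard state. The harmonic treatment comes to a barrier of 29.1 kcal/mol in free energy (harmonic, 1 atm) above the separated molecules at ωB97M-V/def2-TZVP//B3LYP-D3(BJ)/ma-def2-SVP (with p functions on hydrogen) in a conductor-like polarizable continuum model of acetonitrile. The Grimme treatment of low modes comes to a barrier of 31.0 kcal/mol in free energy (low modes after Grimme, 1 atm) above the separated molecules at ωB97M-V/def2-TZVP//B3LYP-D3(BJ)/ma-def2-SVP (with p functions on hydrogen) in a conductor-like polarizable continuum model of acetonitrile. What does the other standard state do? The harmonic figure becomes a barrier of 27.2 kcal/mol in free energy (harmonic, 1 M) above the separated molecules at ωB97M-V/def2-TZVP//B3LYP-D3(BJ)/ma-def2-SVP (with p functions on hydrogen) in a conductor-like polarizable continuum model of acetonitrile. The Grimme figure becomes a barrier of 29.1 kcal/mol in free energy (low modes after Grimme, 1 M) above the separated molecules at ωB97M-V/def2-TZVP//B3LYP-D3(BJ)/ma-def2-SVP (with p functions on hydrogen) in a conductor-like polarizable continuum model of acetonitrile.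

Every figure so far starts from the separated molecules. Yet the two partners can meet and form a complex, the minimum at the reactant end of the path, and that minimum offers a second zero. From there the calculation reports a barrier of 22.0 kcal/mol in electronic energy above the complex of the two partners at ωB97M-V/def2-TZVP//B3LYP-D3(BJ)/ma-def2-SVP (with p functions on hydrogen) in a conductor-like polarizable continuum model of acetonitrile. The free-energy count from the same complex comes to a barrier of 21.7 kcal/mol in free energy (low modes after Grimme, 1 atm) above the complex of the two partners at ωB97M-V/def2-TZVP//B3LYP-D3(BJ)/ma-def2-SVP (with p functions on hydrogen) in a conductor-like polarizable continuum model of acetonitrile. How far apart do the two zeros lie? Counted from the complex of the two partners the barrier in electronic energy at B3LYP-D3(BJ)/ma-def2-SVP (with p functions on hydrogen) in a conductor-like polarizable continuum model of acetonitrile is 4.0 kcal/mol higher than counted from the separated molecules. Keep basis-set superposition in mind: with a double-zeta basis, partners that sit close use each other's basis functions, so the complex and the saddle point both come out a few kcal/mol too low relative to the separated molecules.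

Where does the step lead? The step has a -6.0 kcal/mol reaction energy in electronic energy between the minima at the two ends of the path at ωB97M-V/def2-TZVP//B3LYP-D3(BJ)/ma-def2-SVP (with p functions on hydrogen) in a conductor-like polarizable continuum model of acetonitrile. The path shows a -5.9 kcal/mol reaction energy in electronic energy between the minima at the two ends of the path at B3LYP-D3(BJ)/ma-def2-SVP (with p functions on hydrogen) in a conductor-like polarizable continuum model of acetonitrile.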